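As drawn, the reaction reads `COc1ccccc1CN1S(c2c(cc(cc2Cl)Cl)N[CH:4]1)(=O)=O.[CH2:7]=[CH:3]C(OC)=O>>[CH:3](C(OC)=O)[CH2:7][C@H:4]1Nc2c(c(Cl)cc(c2)Cl)S(N1Cc1ccccc1OC)(=O)=O`. What can be said before any number? The substrate holds a six-membered ring with sulfur and two nitrogens in it. C4 bears one hydrogen and is bonded to both nitrogens. One of these nitrogens carries the sulfonyl group and the methoxybenzyl group; the other carries a hydrogen and the dichlorinated aryl ring. In the methyl acrylate, C3 bears the ester group and C7 is a methylene end. C4-C7 forms, and C7-C3 turns into a single bond. The step is an addition of a carbon radical to an alkene bearing an acceptor group.

What should the radical centre bring to this bond? The forecaster reasoned that the anilinic nitrogen donates its lone pair into the singly occupied orbital, which should make the radical nucleophilic. Polar charge transfer to the acrylate should then help the transition state. The forecaster judged that the step should be clearly exothermic because a pi bond is traded for a sigma bond. An early transition state with a long forming bond would go with that. The forecaster reasoned that the loss of soft modes would add a free-energy cost to the electronic barrier.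

What separates C4 from C7 at the saddle point, and what has become of C7-C3 there? The optimised transition state has C4-C7 of length 2.26 Å in the transition structure and a C7-C3 distance of 1.36 Å in the transition structure. On the new bond, the guess of 2.32 Å for C4-C7 came out 0.06 Å too long. The two outer structures need checking as well: the calculation returns C7-C3 of length 1.33 Å at the path's start, then a C7-C3 distance of 1.48 Å at the path's end and a C4-C7 distance of 1.55 Å at the end of the path.

How large is the barrier? Barriers count from the complex of the two partners, in gas-phase free energy (Grimme's treatment of low modes, 1 atm and 298 K). The origin of the energies and geometries is OrbMol v2, which is a neural network potential. For this step the calculation gives a barrier of 7.2 kcal/mol. The blind forecast of 8.0 kcal/mol for the barrier came out 0.8 kcal/mol too high. One question remains, the balance of the step: it comes out as a reaction energy of -15.5 kcal/mol from one end of the path to the other. Only one starting arrangement and conformer of the partners was followed. The potential was fitted to ωB97M-V/def2-TZVPD.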